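`C/[N:4]=[CH:2]/[O:5][C:1](=O)c1ccc(F)cc1>>C[N:4]([CH:2]=[O:5])[C:1](=O)c1ccc(F)cc1`

`C/[N:4]=[CH:2]/[O:5][CH:1]=O>>C[N:4]([CH:2]=[O:5])[CH:1]=O`

Taken from left to right as drawn, the one reaction is a Mumm rearrangement and so is the other.

Both reactions work on the same four labelled atoms, C1, C2, N4 and O5, and their bonds change between the same pairs, so one description serves for both. On the left-hand side of the 4-fluorophenyl member and of the hydrogen member stands an open chain: a methyl group on N4, N4 double-bonded to C2, C2 single-bonded to O5, and O5 single-bonded to the carbonyl carbon C1. On the right-hand side, N4 carries three carbons: the methyl carbon, C1 and C2, and C2 is now a carbonyl carbon with O5 as its oxygen. The new bond is N4-C1, and O5-C1 is lost. C2-O5 rises to a double bond, and C2-N4 drops to a single bond. The one group that is changed is the group on C1: a 4-fluorophenyl ring in the 4-fluorophenyl member, a hydrogen atom in the hydrogen member. On both sides it sits directly on C1, an atom whose bonds change. The fluorine stands at the para position of that ring, away from the atoms whose bonds change.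

For both members the reaction energy is taken between the reactant and the product, each at its lowest located minimum, right-hand side less left-hand side; the same structures, those optimised in the gas phase, are used in both media; two reaction energies within 1.0 kcal/mol of each other are too close to call; otherwise the more negative one is named as the lower; the four reaction energies are electronic energies, computed at B3LYP-D3(BJ)/def2-SVP.

In the gas phase, -19.1 kcal/mol is computed as the reaction energy of the 4-fluorophenyl member, -23.0 kcal/mol as that of the hydrogen member; the two differ by 3.9 kcal/mol, with the hydrogen member the lower.

The 4-fluorophenyl member's reaction energy in a conductor-like polarizable continuum model of acetonitrile amounts to -20.1 kcal/mol, the hydrogen member's to -24.8 kcal/mol: a difference of 4.7 kcal/mol, and the hydrogen member lies lower.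

The hydrogen member's reaction energy less the 4-fluorophenyl member's equals the energy of an exchange on paper, in which the hydrogen member's reaction runs forwards and the 4-fluorophenyl member's backwards.

The step from the gas phase to the conductor-like model of acetonitrile changes the reaction energy of the 4-fluorophenyl member by -1.0 kcal/mol and that of the hydrogen member by -1.8 kcal/mol; that takes the difference from -3.9 kcal/mol to -4.7 kcal/mol: a change of 0.8 kcal/mol.

In this class, where 136 pairs of 109 reactions are counted, signs aside, the median is 0.9 kcal/mol for a reaction energy's shift and 0.7 kcal/mol for a difference's change, and 1.2 kcal/mol bounds the change in eight pairs out of ten; a lower member is named in the gas phase in 96 pairs; in the conductor-like model of acetonitrile that member stays lower in 92, gives way in none, and the call is too close in 4; this pair is part of that count.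

If a further pair from the class is to be judged, the difference in the conductor-like model of acetonitrile can be put equal to the one in the gas phase, a rule that is off by 1.2 kcal/mol or less eight times out of ten; the ranking is kept in 92 of 96 ranked pairs; single reaction energies are shifted more, but less than twice as much: 0.9 kcal/mol against 0.7 kcal/mol in the median; agreement between the two settings is counted; the accuracy of the continuum model is a separate matter.

This pair: a change of 0.8 kcal/mol in the difference, within the 1.2 kcal/mol that covers eight pairs in ten; in the gas phase as in the conductor-like model of acetonitrile, the lower reaction energy belongs to the hydrogen member.

How often such an estimate holds was counted on some computed cases of the class; for further cases it may hold less often.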